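`[CH:4]#[N+:9][NH-:8].CN(C)C(=O)[CH:3]=[CH2:2]`

Student: How high is the barrier when these two molecules close a ring, and what does the saddle point look like?

Let us begin with what a forecaster who saw only the drawn structures thought on meeting them. The forecaster pictured a single saddle point at which both new bonds grow, though unevenly. It reasoned that the carbon end of the three-atom partner would act as the nucleophile. It reasoned also that the unsubstituted end of the alkene would be the site ready to accept it. The forecaster therefore expected C4-C2 to be the shorter of the two contacts at the saddle point. The contact N8-C3 was expected to stay longer, since the forecaster thought the nitrogen end a weaker nucleophile toward the carbon next to the amide group. For the energy, the forecaster judged the three-atom partner to be very reactive toward this alkene. It expected much energy to be released, since two new single bonds would replace pi bonds. From that the forecaster inferred that the barrier above the complex of the two molecules should be low, and that the saddle point should come early, with both new bonds still long.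

Now to names, so that we can speak precisely: partner A is `[CH:4]#[N+:9][NH-:8]`, which bears C4, N8 and N9, and partner B is `[CH2:2]=[CH:3]C(=O)N(C)C`, which bears C2 and C3. Reading the drawn structures, C4-C2 forms and N8-C3 forms, and the product `CN(C)C(=O)[C@H:3]1[CH2:2][CH:4]=[N:9][NH:8]1` holds a ring of five atoms with the dimethylamide group on C3. At the saddle point the reacting atoms likewise form a ring of five atoms, with the amide carbonyl group s-cis to the reacting C2-C3 double bond.

Geometry comes next. In the optimised structure we find a C4-C2 distance of 2.26 Å at the transition state. On this carbon-carbon contact, the forecast of 2.15 Å for C4-C2 was 0.11 Å too short, which counts as a hit. The other contact shows an N8-C3 distance of 2.53 Å. The forecast of 2.45 Å for N8-C3 was 0.08 Å too short, which counts as a hit. For scale, the product end of the path has a C4-C2 distance of 1.51 Å at the product end of the path and an N8-C3 distance of 1.49 Å.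

How far have the bonds come by then? A word on definitions: charges are IAO charges and bond orders are Wiberg bond orders in the IAO basis, at B3LYP-D3(BJ)/def2-SVP. By that count, C4-C2 stands at 28% of its change in bond order at the transition state, and N8-C3 stands at 18% of its change in bond order. The calculation adds that on average the two forming bonds stand at 23% of their change in bond order. As to where the saddle point lies on the path, the blind forecast that the transition state would be early holds: the saddle point is early.

Finally the energy that you asked about. The convention is this: what follows is electronic energy at ωB97M-V/def2-TZVP on geometries from B3LYP-D3(BJ)/def2-SVP in the gas phase wherever nothing else is named, with each barrier counted from the complex of the two partners. The far end of the path is reached with a reaction energy of -60.9 kcal/mol in electronic energy between the minima at the two ends of the path at ωB97M-V/def2-TZVP//B3LYP-D3(BJ)/def2-SVP in the gas phase. The climb itself comes out as a 9.0 kcal/mol barrier in electronic energy above the complex of the two partners at ωB97M-V/def2-TZVP//B3LYP-D3(BJ)/def2-SVP in the gas phase. Set against that number, the blind forecast of 9.5 kcal/mol for the barrier in electronic energy above the complex of the two partners at ωB97M-V/def2-TZVP//B3LYP-D3(BJ)/def2-SVP in the gas phase was 0.5 kcal/mol too high, which counts as a hit.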